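Which bonds have to be made and which broken in `N#Cc1ccc(/[CH:6]=[CH:1]/[O:3][CH2:8][CH:4]=[CH2:2])cc1>>N#Cc1ccc([C@H:6]([CH2:2][CH:4]=[CH2:8])[CH:1]=[O:3])cc1`?

C6-C2 has to be made and O3-C8 has to be broken. As drawn, from left to right, this step is a Claisen-type [3,3]-sigmatropic rearrangement of an allyl vinyl or allyl aryl ether, sulfide or amine.

Start with the reactant, an ether whose oxygen, O3, joins two carbon chains. On one side O3 bears C1, which has one hydrogen and a double bond to C6. C6 bears one hydrogen and a benzene ring with a cyano group para to it, and that ring stands trans to O3 across the C6-C1 double bond. On the other side O3 bears the methylene carbon C8, which is joined to C4. C4 has one hydrogen and a double bond to the terminal methylene carbon C2.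

C6-C1 and C4-C2 each drop to a single bond, and C1-O3 and C8-C4 each rise to a double bond. In the calculation, the reacting atoms C6, C1, O3, C8, C4 and C2 form a ring of six atoms at the saddle point, in the chair shape. The product is an aldehyde: C1 bears one hydrogen and the doubly bonded O3, C8 is a terminal methylene, and C6, a stereocentre as drawn, bears the benzene ring, C1, one hydrogen and the allyl chain through C2.

The two barriers are taken from the reactant at its lowest located minimum; one level serves throughout, B3LYP-D3(BJ)/def2-SVP in the gas phase, for geometries and harmonic frequencies too; in this class one molecule passes through the saddle point. A barrier with zero-point energy is the electronic barrier plus the change in the energy that vibrations retain at absolute zero. A correction of -1.5 kcal/mol leads from this step's barrier of 26.7 kcal/mol in electronic energy to 25.2 kcal/mol with zero-point energy. The class is counted over 2,211 steps: their median correction is -1.4 kcal/mol, and four in five of them fall between -1.8 kcal/mol and -0.9 kcal/mol; the step told here lies inside that range. With only the electronic barrier of a further step in hand: take off 1.4 kcal/mol, keep 0.5 kcal/mol as margin; at least four of five counted steps lay inside. Here: 25.3 kcal/mol with the median correction, 25.2 kcal/mol by the calculation: 0.1 kcal/mol apart, inside the margin.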